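Which bonds have to be made and broken in `c1ccc([C@H:9]2[CH:7]=[CH:1][CH2:4][N:3]=[N:5]2)nc1>>c1ccc(/[CH:9]=[CH:7]/[CH:1]=[CH2:4])nc1.[N:5]#[N:3]`? C9-N5 breaks and C4-N3 breaks. No two atoms that stand apart in the reactant are joined in the products, so no new bond forms between separate atoms. All the other changes are changes of order. C9-C7 rises to a double bond, C1-C4 rises to a double bond, C7-C1 drops to a single bond, and N3-N5 rises to a triple bond.

What does the reactant look like? The structure `[CH:1]1=[CH:7][C@H:9](c2ccccn2)[N:5]=[N:3][CH2:4]1` is a six-membered ring of four carbons and two nitrogens, and going round it one meets C9, C7, C1, C4, N3 and N5, with N5 joined back to C9. The two nitrogens are neighbours, linked by a double bond. C7 and C1 are linked by the one carbon-carbon double bond of the ring. C4 is a methylene group. C9 carries one hydrogen and the pyridine ring, joined through the carbon next to the pyridine nitrogen, and C9 is the one stereocentre of the molecule.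

What leaves the ring? C4-N3 is lost and C9-N5 is lost, and that leaves N3 and N5 bonded to each other alone. The pair departs as `N#N`.

What remains of the ring? The four carbons C9, C7, C1 and C4 stay joined as an open chain, the diene `[CH2:4]=[CH:1]/[CH:7]=[CH:9]/c1ccccn1`. C4 is now its methylene end. C9 keeps its hydrogen and the pyridine ring but is a stereocentre no longer, and the double bond at C9 is drawn trans. The pyridine ring keeps all its bonds in the same step.

How high is the barrier to this loss of dinitrogen?

Each number in a solvent rests on single points at the gas-phase geometries, in electronic energy at B3LYP-D3(BJ)/def2-SVP, and is set against the gas phase; the barrier is counted from the minimum at the reactant end of the path; up to 0.5 kcal/mol counts as about the same.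

The calculation gives a barrier of 6.4 kcal/mol in the gas phase for this step.

For acetonitrile, the conductor-like model raises the barrier by 0.2 kcal/mol; SMD raises it by 0.8 kcal/mol: the first counts as about the same as in the gas phase.

For toluene, the conductor-like model raises the barrier by 0.2 kcal/mol; SMD raises it by 0.7 kcal/mol: the first counts as about the same as in the gas phase.

In the conductor-like model the barrier comes out about the same in acetonitrile and in toluene: 0.0 kcal/mol apart.

The charges are IAO charges.

The labelled atoms are the atoms of the ring as drawn in the reactant, C9, C7, C1, C4, N3 and N5: at them C9-N5 and C4-N3 break, C9-C7 and C1-C4 rise to double bonds, C7-C1 drops to a single bond and N3-N5 rises to a triple bond.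

Signs aside, the labelled atoms bear about as much charge at the transition state as at the reactant end of the path.

In every 100 steps computed alike whose labelled atoms bear about as much charge, signs aside, at the transition state, acetonitrile in the conductor-like model lowers the barrier in 51, raises it in 16 and leaves it about the same in 33: this step belongs to the 33 with about the same barrier; in SMD acetonitrile raises this step's barrier.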